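As drawn, `C=[CH:3]C/[CH:4]=[CH:6]/C>>C=[C:3]1C[CH:4]1[CH2:6]C`, C3 is the inner carbon of a terminal vinyl group and carries H3, while C4 and C6 are the two carbons of an internal double bond; C4 bears one hydrogen and is tied to C3 through a methylene link, and C6 bears one hydrogen and a methyl group. In this step, as in every member of its class, a carbon-carbon bond forms, a carbon-hydrogen bond forms, a carbon-hydrogen bond breaks and a carbon-carbon double bond becomes a single bond; the members are steps that start from one molecule, all from a public data set and recomputed here. The class takes in which changing bonds share an atom and leaves out all else in a structure; in size the members go up to 9 non-hydrogen atoms. The reactant `C=[CH:3]C/[CH:4]=[CH:6]/C` is an open-chain hexadiene, one molecule with its two double bonds kept apart by that single methylene carbon. H3 travels from the vinyl carbon to the far end of the internal double bond: C3-H3 breaks and C6-H3 forms. In the same step C4-C3 forms across the methylene link, and C4-C6 drops to a single bond. At the saddle point C3, H3, C6 and C4 make up a ring of four atoms. The product `C=[C:3]1C[CH:4]1[CH2:6]C` is a methylenecyclopropane, and its new three-membered ring holds C3, C4 and the methylene carbon of the link. C3 now bears the exocyclic methylene group, C4 bears an ethyl group and its hydrogen, and C6, the methylene carbon of that ethyl group, bears H3. Both barriers are electronic energies in the gas phase, counted from the minimum at the reactant end of the path, on geometries from B3LYP-D3(BJ)/def2-SVP. This step's barrier is 86.1 kcal/mol at M06-2X/def2-TZVP and 89.2 kcal/mol at ωB97M-V/def2-TZVP: it moves by +3.1 kcal/mol. The class's own record, 53 steps computed alike: a median move of -0.5 kcal/mol, eight of ten from -2.0 kcal/mol to +0.8 kcal/mol: this step lies over the upper end of that span. The class's median move is small, -0.5 kcal/mol, so it is the allowance that counts; what carries over to a next step computed alike is the barrier at M06-2X/def2-TZVP plus the class's median, with an allowance of 1.5 kcal/mol, as an estimate of the barrier at ωB97M-V/def2-TZVP: in the class itself that held for eight of ten or more of the steps. If nothing is added, this step's barrier at M06-2X/def2-TZVP is 3.1 kcal/mol off the one at ωB97M-V/def2-TZVP; with the median added the sum reads 85.6 kcal/mol and misses by 3.6 kcal/mol: outside the allowance; for this one step adding the median widens the miss. The 53 steps counted include this step.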